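Start with what stands on the reacting atoms, and take nothing else on trust: `Fc1ccccc1[C@H:2]1[CH:7]=[CH:9][S:1]1>>Fc1ccccc1/[CH:2]=[CH:7]/[CH:9]=[S:1]`. C2 carries one hydrogen and a fluorophenyl ring, with the fluorine on the ring carbon next to the point of attachment. C7 and C9 carry one hydrogen each, and S1 carries no substituent. S1, C2, C7 and C9 make up a four-membered ring in the reactant.

Which bonds have to change? S1-C2 breaks. C9-C7 drops to a single bond. C7-C2 rises to a double bond, and S1-C9 rises to a double bond. The ring is gone from the product, an open chain with the aryl group on C2 and sulfur at the far end, on C9.

The step drawn here, read from left to right, is a four-electron ring opening of a 2H-thiete.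

The drawing carries no energy, so what has to be known? The saddle point and the minima on both sides were optimised at B3LYP-D3(BJ)/def2-SVP, and every other level here is a single point on those structures. A barrier therefore belongs to a level. What does each of the other levels do to the barrier? How high is the barrier at each one? And where does the open chain lie against the ring?

Unless the sentence names something else, read every energy as electronic energy at B3LYP-D3(BJ)/def2-SVP in the gas phase and every barrier as measured from the reactant at its lowest located minimum.

Take M06-2X/6-31G(d) to begin with. Set against B3LYP-D3(BJ)/def2-SVP, M06-2X/6-31G(d)//B3LYP-D3(BJ)/def2-SVP raises the barrier, counted from the reactant at its lowest located minimum, by 5.8 kcal/mol; both barriers are in electronic energy in the gas phase.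

What about ωB97X-D/def2-TZVP? Set against B3LYP-D3(BJ)/def2-SVP, ωB97X-D/def2-TZVP//B3LYP-D3(BJ)/def2-SVP raises the barrier, counted from the reactant at its lowest located minimum, by 6.9 kcal/mol; both barriers are in electronic energy in the gas phase.

Those two figures are differences between levels, and a sceptic still wants the heights themselves, in the same order. Level after level on the same structures (the saddle point and the minima on both sides, from B3LYP-D3(BJ)/def2-SVP), the barrier in electronic energy above the reactant at its lowest located minimum in the gas phase reads 14.7 kcal/mol at B3LYP-D3(BJ)/def2-SVP, 20.5 kcal/mol at M06-2X/6-31G(d) and 21.6 kcal/mol at ωB97X-D/def2-TZVP.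

The other end of the path remains to be asked about: what separates the ring from the open chain? The geometry's own level assigns the step a -14.5 kcal/mol reaction energy in electronic energy between the reactant and the product, each at its lowest located minimum at B3LYP-D3(BJ)/def2-SVP in the gas phase. The single point with the Minnesota functional assigns it a -10.5 kcal/mol reaction energy in electronic energy between the reactant and the product, each at its lowest located minimum at M06-2X/6-31G(d)//B3LYP-D3(BJ)/def2-SVP in the gas phase. The remaining single point assigns it a -8.3 kcal/mol reaction energy in electronic energy between the reactant and the product, each at its lowest located minimum at ωB97X-D/def2-TZVP//B3LYP-D3(BJ)/def2-SVP in the gas phase.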